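`C/[CH:4]=[CH:2]/[CH:1]=[CH2:3].CN(C)C(=O)[CH:8]=[CH2:6]`

Six carbon atoms make up the ring of reacting atoms at the saddle point: C3, C1, C2 and C4 of the diene `C=C/C=C/C`, C6 and C8 of the alkene `C=CC(=O)N(C)C`. With labels the step is `C/[CH:4]=[CH:2]/[CH:1]=[CH2:3].CN(C)C(=O)[CH:8]=[CH2:6]>>CN(C)C(=O)[C@@H:8]1[CH2:3][CH:1]=[CH:2][C@H:4](C)[CH2:6]1`. The diene is s-cis at the saddle point, and the approach is endo.

Which bonds change? C3-C8 forms and C4-C6 forms, two new bonds that close a cyclohexene. C3-C1 drops to a single bond, C2-C4 drops to a single bond, and C8-C6 drops to a single bond. C1-C2 rises to a double bond. The methyl group stays on C4 and the dimethylamide group on C8.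

How high is the saddle point above the two molecules? A word on conventions comes in here: unless something else is named, an energy here is an electronic energy at B3LYP-D3(BJ)/def2-SVP in the gas phase, and a barrier is counted from the separated molecules. The saddle point and the minima on both sides were optimised at that level, and every other level is a single point on those structures. For the climb the calculation gives a barrier in electronic energy above the separated molecules at B3LYP-D3(BJ)/def2-SVP in the gas phase that comes to 10.9 kcal/mol. For the whole step it gives a reaction energy in electronic energy between the separate, relaxed molecules of the two sides at B3LYP-D3(BJ)/def2-SVP in the gas phase that comes to -44.3 kcal/mol.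

What does the other basis set give with the same functional? The calculation gives a barrier in electronic energy above the separated molecules at B3LYP-D3(BJ)/def2-TZVP//B3LYP-D3(BJ)/def2-SVP in the gas phase that comes to 15.0 kcal/mol. Set against the geometry's own level, in electronic energy in the gas phase, the change from B3LYP-D3(BJ)/def2-SVP to B3LYP-D3(BJ)/def2-TZVP//B3LYP-D3(BJ)/def2-SVP raises the barrier, counted from the separated molecules, by 4.1 kcal/mol. The step as a whole has a reaction energy in electronic energy between the separate, relaxed molecules of the two sides at B3LYP-D3(BJ)/def2-TZVP//B3LYP-D3(BJ)/def2-SVP in the gas phase that comes to -37.0 kcal/mol.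

What does the next level in line give? The calculation gives a barrier in electronic energy above the separated molecules at M06-2X/def2-TZVP//B3LYP-D3(BJ)/def2-SVP in the gas phase that comes to 16.5 kcal/mol. Here, in electronic energy in the gas phase, the change from B3LYP-D3(BJ)/def2-SVP to M06-2X/def2-TZVP//B3LYP-D3(BJ)/def2-SVP raises the barrier, counted from the separated molecules, by 5.6 kcal/mol. Beside it stands a reaction energy in electronic energy between the separate, relaxed molecules of the two sides at M06-2X/def2-TZVP//B3LYP-D3(BJ)/def2-SVP in the gas phase that comes to -44.0 kcal/mol.

And the third level with this basis set? The calculation gives a barrier in electronic energy above the separated molecules at PBE0-D3(BJ)/def2-TZVP//B3LYP-D3(BJ)/def2-SVP in the gas phase that comes to 12.1 kcal/mol. Here, in electronic energy in the gas phase, the change from B3LYP-D3(BJ)/def2-SVP to PBE0-D3(BJ)/def2-TZVP//B3LYP-D3(BJ)/def2-SVP raises the barrier, counted from the separated molecules, by 1.2 kcal/mol. The step as a whole has a reaction energy in electronic energy between the separate, relaxed molecules of the two sides at PBE0-D3(BJ)/def2-TZVP//B3LYP-D3(BJ)/def2-SVP in the gas phase that comes to -48.7 kcal/mol.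

One level is left, and it has the basis set of the geometry. The calculation gives a barrier in electronic energy above the separated molecules at ωB97X-D/def2-SVP//B3LYP-D3(BJ)/def2-SVP in the gas phase that comes to 14.8 kcal/mol. Here, in electronic energy in the gas phase, the change from B3LYP-D3(BJ)/def2-SVP to ωB97X-D/def2-SVP//B3LYP-D3(BJ)/def2-SVP raises the barrier, counted from the separated molecules, by 3.9 kcal/mol. For the step as a whole the calculation gives a reaction energy in electronic energy between the separate, relaxed molecules of the two sides at ωB97X-D/def2-SVP//B3LYP-D3(BJ)/def2-SVP in the gas phase that comes to -52.4 kcal/mol.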